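I look at the drawing before anything else: `O=c1o[cH:6][cH:2][cH:7][cH:8]1.N#Cc1ccc([CH:5]=[CH2:4])cc1>>N#Cc1ccc([C@@H:5]2[C@@H:6]3OC(=O)[C@@H:8]([CH:7]=[CH:2]3)[CH2:4]2)cc1`. The ring oxygen sits on C6. C8 is bonded to the ring carbonyl carbon. C5 carries the para-cyanophenyl ring, and C4 is the methylene end of the vinyl group. I commit to the bond changes now. Two bonds form, C8-C4 and C6-C5. C7-C2 rises to a double bond. C8-C7, C2-C6 and C4-C5 each drop to a single bond.

As drawn, from left to right, this step is a Diels-Alder reaction of a 2-pyrone with an alkene.

How hard should this be? The forecaster reasoned that the pyrone ring would pay a price for giving up its delocalization. The forecaster argued that the vinyl group would have to sacrifice its conjugation with the aryl ring. The forecaster thought the cyano group would help, and it thought the ring oxygen would help too. For the energy of the whole step, the forecaster reasoned that turning two pi bonds into two sigma bonds would pay strongly. It reasoned that the lost delocalization and the bridged bicyclic product would take some of that back.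

Now I need a number for the climb. What follows is electronic energy at ωB97M-V/def2-TZVP on geometries from B3LYP-D3(BJ)/def2-SVP in the gas phase wherever nothing else is named, with each barrier counted from the separated molecules. The saddle point stands at a barrier in electronic energy above the separated molecules at ωB97M-V/def2-TZVP//B3LYP-D3(BJ)/def2-SVP in the gas phase that comes to 19.2 kcal/mol. The blind forecast of 22.0 kcal/mol for the barrier in electronic energy above the separated molecules at ωB97M-V/def2-TZVP//B3LYP-D3(BJ)/def2-SVP in the gas phase came out 2.8 kcal/mol too high.

I walk through the kinds of energy, one at a time. Adding zero-point energy, I write down a barrier in electronic energy with zero-point energy above the separated molecules at ωB97M-V/def2-TZVP//B3LYP-D3(BJ)/def2-SVP in the gas phase that comes to 20.8 kcal/mol. The enthalpy of activation is the difference in enthalpy between the saddle point and the starting molecules, the heat taken up in reaching that point at constant pressure. Here I get a barrier in enthalpy above the separated molecules at ωB97M-V/def2-TZVP//B3LYP-D3(BJ)/def2-SVP in the gas phase that comes to 20.0 kcal/mol. Free energy is next, and I note a barrier in free energy (harmonic, 1 atm) above the separated molecules at ωB97M-V/def2-TZVP//B3LYP-D3(BJ)/def2-SVP in the gas phase that comes to 34.8 kcal/mol. Treating the low modes separately, I have a barrier in free energy (low modes after Grimme, 1 atm) above the separated molecules at ωB97M-V/def2-TZVP//B3LYP-D3(BJ)/def2-SVP in the gas phase that comes to 35.3 kcal/mol. Now the standard state. The harmonic treatment gives me a barrier in free energy (harmonic, 1 M) above the separated molecules at ωB97M-V/def2-TZVP//B3LYP-D3(BJ)/def2-SVP in the gas phase that comes to 32.9 kcal/mol. The low-mode treatment gives me a barrier in free energy (low modes after Grimme, 1 M) above the separated molecules at ωB97M-V/def2-TZVP//B3LYP-D3(BJ)/def2-SVP in the gas phase that comes to 33.4 kcal/mol.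

I go back to the bare electronic energy, keep the geometries fixed and change the method. With the saddle point and the minima on both sides kept as optimised at B3LYP-D3(BJ)/def2-SVP, the barrier in electronic energy above the separated molecules in the gas phase comes to 14.8 kcal/mol at B3LYP-D3(BJ)/def2-SVP, 14.4 kcal/mol at B3LYP-D3(BJ)/6-31G(d), 21.8 kcal/mol at ωB97X-D/def2-TZVP and 19.2 kcal/mol at ωB97M-V/def2-TZVP. I check the shifts one by one. Set against B3LYP-D3(BJ)/def2-SVP, B3LYP-D3(BJ)/6-31G(d)//B3LYP-D3(BJ)/def2-SVP moves the barrier, counted from the separated molecules, by 0.3 kcal/mol, which counts as about the same, both in electronic energy in the gas phase. Next, set against B3LYP-D3(BJ)/def2-SVP, ωB97X-D/def2-TZVP//B3LYP-D3(BJ)/def2-SVP raises the barrier, counted from the separated molecules, by 7.0 kcal/mol, both in electronic energy in the gas phase.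

Solvent comes last, with two continuum models for each of two solvents. Going from the gas phase to a conductor-like polarizable continuum model of acetonitrile at B3LYP-D3(BJ)/def2-SVP, in electronic energy, moves the barrier, counted from the separated molecules, by 0.6 kcal/mol, which counts as about the same. Then going from the gas phase to the SMD (solvation model based on density) continuum model of acetonitrile at B3LYP-D3(BJ)/def2-SVP, in electronic energy, moves the barrier, counted from the separated molecules, by 0.1 kcal/mol, which counts as about the same. I move on to the other solvent. Going from the gas phase to a conductor-like polarizable continuum model of toluene at B3LYP-D3(BJ)/def2-SVP, in electronic energy, moves the barrier, counted from the separated molecules, by 0.4 kcal/mol, which counts as about the same. Then going from the gas phase to the SMD (solvation model based on density) continuum model of toluene at B3LYP-D3(BJ)/def2-SVP, in electronic energy, moves the barrier, counted from the separated molecules, by 0.6 kcal/mol, which counts as about the same.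

Where does the step lead? The path shows a reaction energy of -22.5 kcal/mol in electronic energy between the minima at the two ends of the path at ωB97M-V/def2-TZVP//B3LYP-D3(BJ)/def2-SVP in the gas phase. Its geometry method shows a reaction energy of -14.9 kcal/mol in electronic energy between the minima at the two ends of the path at B3LYP-D3(BJ)/def2-SVP in the gas phase. The two sides show a reaction energy of -28.7 kcal/mol in electronic energy between the separate, relaxed molecules of the two sides at ωB97M-V/def2-TZVP//B3LYP-D3(BJ)/def2-SVP in the gas phase. The blind forecast of -14.0 kcal/mol for the reaction energy in electronic energy between the separate, relaxed molecules of the two sides at ωB97M-V/def2-TZVP//B3LYP-D3(BJ)/def2-SVP in the gas phase came out 14.7 kcal/mol too high.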